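A: In `FC(F)(F)/[CH:3]=[CH:5]\[CH2:2][O:7][CH:4]=[CH2:9]>>FC(F)(F)[C@H:3]([CH2:9][CH:4]=[O:7])[CH:5]=[CH2:2]`, C9-C3 forms and O7-C2 breaks: one bond made, one bond broken.

B: Start from the left side. What is the reactant as drawn?

A: An open chain with no formal charge on any atom. C9 is the methylene end of a vinyl group, C4 is the carbon of that vinyl group bound to O7, and O7 is an ether oxygen that also bears the methylene carbon C2. From C2 the chain runs on to C5, and C5 is doubly bound to C3, which carries the trifluoromethyl group.

B: Where does the trifluoromethyl group stand relative to the methylene carbon in the drawing?

A: On the same side of the double bond: the two are cis.

B: And the remaining bonds of the chain, how do they change?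

A: C4-O7 rises to a double bond, and C4 becomes the carbon of an aldehyde group. C2-C5 rises to a double bond, and those two atoms become a vinyl group. C9-C4 drops to a single bond. C5-C3 drops to a single bond.

B: Does any hydrogen change its carbon?

A: None does. C9 and C2 are methylene carbons on both sides, and C3, C4 and C5 each keep one hydrogen.

B: What becomes of C3?

A: It starts as an alkene carbon and ends as a stereocentre with four different groups: hydrogen, the trifluoromethyl group, the vinyl group and the methylene carbon C9 of the aldehyde side chain.

B: Count the atoms that take part.

A: C9, C4, O7, C2, C5 and C3 run along the chain in that order, six atoms. At the saddle point they form a ring of six atoms, in a boat shape.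

B: How high is the barrier of this one step?

A: No structure was relaxed in a solvent: each number there rests on single points at the gas-phase geometries and is set against the gas phase; energies are electronic, at B3LYP-D3(BJ)/def2-SVP, the barrier counted from the minimum at the reactant end of the path; 0.5 kcal/mol or less counts as about the same. The step has a barrier of 33.6 kcal/mol in the gas phase.

B: In the conductor-like model acetonitrile lowers the barrier by 0.6 kcal/mol and toluene lowers it by 0.3 kcal/mol: the second counts as about the same as in the gas phase.

A: In SMD acetonitrile lowers the barrier by 0.3 kcal/mol and toluene lowers it by 0.3 kcal/mol: both count as about the same as in the gas phase.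

B: Which of the two continuum models is used, the conductor-like one or SMD, moves the barrier by no more than 0.5 kcal/mol for either solvent.

A: By charge is meant the IAO charge. The labelled atoms as drawn are the six of the chain, C9, C4, O7, C2, C5 and C3, and at them C9-C3 forms, O7-C2 breaks, C4-O7 rises to a double bond, C2-C5 rises to a double bond, C9-C4 drops to a single bond and C5-C3 drops to a single bond.

B: Signs aside, the labelled atoms bear 0.16 e more charge at the transition state than at the reactant end of the path. In every 100 steps computed alike whose labelled atoms bear over 0.10 e more charge, signs aside, at the transition state, acetonitrile in the conductor-like model lowers the barrier in 64, raises it in 15 and leaves it about the same in 21: this step belongs to the 64 with the lower barrier; in SMD acetonitrile leaves this step's barrier about the same.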